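Bonds to keep straight in `CN(C)C(=O)[C@@:7]1(C(F)(F)F)[CH2:4][C:3](=O)[O:6]1>>CN(C)C(=O)[C:7](C(F)(F)F)=[CH2:4].O=[C:3]=[O:6]`: C4-C3 and C7-O6 have to break. C4-C7 rises to a double bond, and so does O6-C3. As drawn, from left to right, this step is a loss of carbon dioxide from a beta-lactone ([2+2] cycloreversion to an alkene).

The reactant is one neutral molecule with no formal charges, built on a four-membered ring. Going round that ring, the atoms are C7, C4, C3 and O6. Every bond of the ring is on the list of changes. The two that break share no atom: they are opposite edges of the ring, and the two that gain double-bond character are the remaining edges.

C3 is the ring's carbonyl carbon: it carries an exocyclic oxygen through a double bond and is singly bonded to O6 and C4. O6 is the ring oxygen, linking C3 to C7. C4 is a methylene with two hydrogens and no other substituent. All the substitution sits on C7, which is quaternary: beyond O6 and C4 it carries a trifluoromethyl group and a dimethylamide group, attached through the amide carbonyl carbon. C7 is also the one stereocentre, drawn with a defined configuration.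

The amide group stays as drawn on both sides, and so do the three carbon-fluorine bonds. No hydrogen moves in this step.

New on the right are two molecules: an alkene whose C4 is a methylene end and whose C7 bears the trifluoromethyl and dimethylamide groups, with no stereocentre left, and free carbon dioxide, built from C3, O6 and the old carbonyl oxygen.

Geometries from B3LYP-D3(BJ)/def2-SVP; on them electronic energies in the gas phase, barriers from the reactant at its lowest located minimum. 43.7 kcal/mol at B3LYP/def2-SVP, 43.1 kcal/mol at B3LYP-D3(BJ)/def2-SVP: this step's barrier moves by -0.6 kcal/mol between the two. Among the 166 steps of its class computed alike the median move is -0.8 kcal/mol; between -1.3 kcal/mol and -0.5 kcal/mol lie eight of ten: this step lies inside that span. A next step of this class computed alike: its barrier at B3LYP/def2-SVP plus the class's median, give or take 0.5 kcal/mol, is what to expect at B3LYP-D3(BJ)/def2-SVP: it held in eight of ten or more of these steps. For this step too the sum came within the allowance: 42.9 kcal/mol, 0.2 kcal/mol from its barrier at B3LYP-D3(BJ)/def2-SVP. B3LYP-D3(BJ)/def2-SVP puts this step's barrier too low: on the same geometries ωB97M-V/def2-TZVP gives 51.0 kcal/mol.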